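Notes on this one, for later. The forecaster had the structures, the bonds that change, the level, the medium and the question, and it had no number from the calculation. The step as drawn: `C[S@:3](=[N:9]C(=O)C1CC1)[C:4](C)(C)[CH3:8]>>C[S:3][NH:9]C(=O)C1CC1.C[C:4](C)=[CH2:8]`

As drawn, from left to right, this step is a syn elimination of a sulfilimine over five centres, the nitrogen taking the beta hydrogen, giving an alkene and a sulfenamide.

Reading the drawing: S3 carries a methyl group and is joined to N9 by a double bond. N9 carries the acyl group with the cyclopropane ring. C4 carries three methyl carbons, one of them labelled C8, and H8 is one of the hydrogens on C8. As drawn, H8-C8 breaks, H8-N9 forms, C4-S3 breaks, S3-N9 drops to a single bond, and C8-C4 rises to a double bond.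

Now the forecast. The forecaster reasoned that S3, N9, H8, C8 and C4 would form a cyclic arrangement, with a single transition state coupling hydrogen transfer to carbon-sulfur cleavage. The forecaster thought that the tertiary carbon-sulfur bond would be weak and cheap to stretch, and that the forming pi bond would compensate. The forecaster argued that the acyl group on N9 would delocalize the lone pair and raise the barrier a bit. It reasoned that this nitrogen would still take a hydrogen better than the oxygen of a sulfoxide would. The forecaster concluded that these effects should be weighed into one figure for the barrier.

For the geometry, the forecaster expected a stretched C4-S3 at the transition state, since a tertiary carbon should let go readily. The forecaster pictured H8 near the midpoint of its transfer. The forecaster judged that bond breaking and bond forming would have advanced about equally, and it concluded that the transition state should sit centrally along the path.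

Now the calculation. How high is the climb? What follows is enthalpy at ωB97M-V/def2-TZVP on geometries from B3LYP-D3(BJ)/def2-SVP in the gas phase, with each barrier counted from the minimum at the reactant end of the path, wherever nothing else is named. On the geometries optimised at B3LYP-D3(BJ)/def2-SVP, the saddle point's and those of the minima on both sides, the barrier in enthalpy above the minimum at the reactant end of the path in the gas phase comes to 17.0 kcal/mol at B3LYP-D3(BJ)/def2-SVP, 19.6 kcal/mol at B3LYP/6-31G(d), 20.0 kcal/mol at B3LYP-D3(BJ)/6-31G(d), 22.1 kcal/mol at ωB97X-D/def2-SVP and 28.9 kcal/mol at ωB97M-V/def2-TZVP. On the height, the blind forecast of 28.0 kcal/mol for the barrier in enthalpy above the minimum at the reactant end of the path at ωB97M-V/def2-TZVP//B3LYP-D3(BJ)/def2-SVP in the gas phase came out 0.9 kcal/mol too low, which counts as a hit. Across the whole step, the calculation arrives at a reaction energy of -5.3 kcal/mol between the minima at the two ends of the path, in enthalpy at ωB97M-V/def2-TZVP//B3LYP-D3(BJ)/def2-SVP in the gas phase.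

Next, the saddle point itself, which carries a single imaginary frequency of 624i cm-1. H8-N9 makes up 59% of the stretching of the three forming and breaking bonds in the imaginary mode, H8-C8 makes up 38% of the stretching of the three forming and breaking bonds in the imaginary mode, and C4-S3 makes up 3% of the stretching of the three forming and breaking bonds in the imaginary mode.

What about the bond that gives up H8? The path opens with H8-C8 at 1.10 Å at the reactant end of the path and reaches H8-C8 at 1.26 Å at the transition state. The forecast of 1.38 Å for H8-C8 came out 0.12 Å too long. On the receiving side, the optimised saddle point has H8-N9 at 1.46 Å, and the product end has H8-N9 at 1.02 Å at the product end of the path.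

The carbon-sulfur bond opens the path with C4-S3 at 1.87 Å at the reactant end of the path and reaches C4-S3 at 2.49 Å at the transition state. For this bond, the forecast of 2.35 Å for C4-S3 came out 0.14 Å too short, which counts as a hit.

How far has each bond come? Charges are IAO charges and bond orders are Wiberg bond orders in the IAO basis, at B3LYP-D3(BJ)/def2-SVP. The computed saddle point has a bond order of 0.33 for H8-N9 at the transition state, a bond order of 0.57 for H8-C8 and a bond order of 0.39 for C4-S3. The alkene bond in the making stands at a bond order of 1.29 for C8-C4. Sulfur opens with a charge of 0.84 e on S3 at the reactant end of the path and shows a charge of 0.48 e on S3 at the transition state. Nitrogen opens with a charge of -0.69 e on N9 at the reactant end of the path and shows a charge of -0.56 e on N9 at the transition state.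

Bond by bond, H8-N9 has covered 37% of the way to its product bond order, and H8-C8 has covered 40% of the way to its product bond order. C4-S3 has covered 56% of the way to its product bond order. At the transition state, H8-C8 and H8-N9 are about equally far along, and at the transition state, C4-S3 is further along than H8-N9. The three forming and breaking bonds have made 44% of their change in bond order on average at the transition state, with a synchronicity of 0.87 at the transition state. On the position along the path, the blind forecast that the transition state would be central holds: this is a central transition state.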